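What sits next to the metal? Look at the step: `Cc1cn2c(cn1)nc(-c1ccccc1)[c:1]2[Br:2].[Cu:4]<-1(<-[n]2c(cc(C(C)(C)C)cc2)-c2cc(cc[n]21)C(C)(C)C)[O:3]C>>[Cu:4]<-1([O:3]C)([c:1]2n3cc(ncc3nc2-c2ccccc2)C)([Br:2])<-[n]2c(-c3[n]1ccc(C(C)(C)C)c3)cc(C(C)(C)C)cc2`. At the start Cu4 bears di-tert-butylbipyridine and methoxide. The two pyridine rings of that ligand are joined to each other, both ring nitrogens hold Cu4, and each ring carries a tert-butyl group. The methyl group of the methoxide sits on O3. The other partner is a fused pair of rings, a five-membered ring on a six-membered ring, with a phenyl group and a methyl group on it, and its carbon C1 carries bromine Br2. What happens here is an oxidative addition of an aryl halide to a neutral copper complex. Which atoms move? Keep your eye on Cu4, C1 and Br2, while the ligand and the ring system ride along. As drawn, Cu4-C1 and Cu4-Br2 form, and C1-Br2 breaks. In the end form, Cu4 holds both ring nitrogens, O3, C1 and Br2 together.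

The origin of both energies and geometries is the neural network potential OrbMol v2. Which spin state do you take? All three points were computed with paired spins, as a singlet. How do the partners meet? At the start the two drawn molecules lie together as one complex. The aryl halide is not yet bound to Cu4 at the start, and its approach is part of the climb.

Now walk through the three points. What happens to the carbon and its bromine? C1-Br2 measures 2.22 Å at the transition state, against 1.86 Å in the first minimum and 2.93 Å in the second minimum. How does the carbon settle onto the metal? Cu4-C1 is 1.96 Å at the saddle point and 1.87 Å in the second minimum. And the bromine? Cu4-Br2 runs from 2.46 Å at the saddle to 2.32 Å in the second minimum. What do the angles at the metal do? The angle C1-Cu4-Br2 is 59° in the transition state and 88° in the second minimum. The angle O3-Cu4-C1 is 100° in the transition state and 90° in the second minimum. Does the methoxide oxygen take part? Cu4-O3 runs from 1.94 Å in the transition structure to 1.84 Å in the second minimum.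

OrbMol v2 approximates ωB97M-V/def2-TZVPD, and a small network taught at that level on similar steps corrected its electronic energies. The electronic energies hold no zero-point energy. What does the climb cost you? Barriers are counted from the starting form, as gas-phase electronic energy. The path crosses a saddle point 22.2 kcal/mol above the start. The barrier is counted from a single conformer and arrangement of the partners, and a lower one is not ruled out. And where does it end? Counted from the start, the final form is 13.2 kcal/mol higher. The second minimum then faces 9.0 kcal/mol for the reverse step. This is a single step of the cycle, from a complex taken as formed. At the end of this step one nitrogen of the chelating ligand is held only loosely by copper.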